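All the forecaster had to go on was the pair of drawn molecules, the list of bonds that change, and the method that the numbers were to come from. It saw no geometry and no energy. The reaction is `C#[C:9][C:7](C)=O.[H]/N=[CH:8]\N>>[H]/N=[C:8](\N)[C:7](C)=O.C#[CH:9]`, and partner A is `[H]/N=[CH:8]\N`, which bears H8 and C8, and partner B is `C#[C:9][C:7](C)=O`, which bears C7 and C9. Read off the drawings, H8 leaves C8 and ends up on C9, the alkyne carbon next to the carbonyl group. C8 meanwhile attaches to the carbonyl carbon C7, and the bond C7-C9 breaks, which sets ethyne free. Two bonds form and two break, and the reacting atoms H8, C8, C7 and C9 make a ring of four atoms at the transition state.

The forecaster reasoned that this is a swap of a carbon-hydrogen bond against a carbon-carbon single bond, and it thought that no cyclic set of pi electrons would ease the flow. It pictured the hydrogen bridging two carbons in a tight ring, and it expected that bridge to be poorly lined up with the carbon-carbon bonds being made and cut. The forecaster thought the two nitrogen atoms on C8 would push electron density toward that carbon as H8 loosens. It also thought the alkynyl carbon C9 should carry developing charge well and should accept the hydrogen willingly. The forecaster judged that this help would not decide the matter, and it expected the cost of the four-atom ring to fix the size of the barrier. On the position of the saddle point, the forecaster reasoned that bonds of like strength are exchanged and that the two sides of the equation should be roughly balanced in energy. It therefore expected a transition state in the middle of the path, with H8 roughly equidistant from C8 and C9 and with both distances stretched beyond a normal bond.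

Now to the optimised saddle point, starting with the hydrogen in transit. The bond being made to the alkyne carbon appears as C9-H8 at 1.38 Å at the transition state. For that distance, the forecast of 1.42 Å for C9-H8 is 0.04 Å longer than the calculated value and counts as a hit. On the other side of the hydrogen, the starting structure has C8-H8 at 1.10 Å at the reactant end of the path, and the saddle point has C8-H8 at 1.41 Å at the transition state. The forecast of 1.38 Å for C8-H8 is 0.03 Å shorter than the calculated value and counts as a hit. The two carbon-carbon contacts of the ring come out as C7-C8 at 2.00 Å and C7-C9 at 1.91 Å.

How far has each bond come? A word on definitions: charges are IAO charges and bond orders are Wiberg bond orders in the IAO basis, at B3LYP-D3(BJ)/def2-SVP. On that scale C8-H8 stands at 66% of its change in bond order at the transition state, and C7-C9 stands at 58% of its change in bond order. For the two bonds being made, C9-H8 stands at 40% of its change in bond order, and C7-C8 stands at 41% of its change in bond order. Over the whole set, the four forming and breaking bonds have made 51% of their change in bond order on average. As to where the saddle point lies on the path, the blind forecast that the transition state would be central holds: this is a central transition state.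

That leaves the height of the climb. The convention is this: energies are given in electronic energy at ωB97M-V/def2-TZVP//B3LYP-D3(BJ)/def2-SVP in the gas phase, unless something else is named, and a barrier is counted from the complex of the two partners. The balance between the two ends of the path is a -3.6 kcal/mol reaction energy in electronic energy between the minima at the two ends of the path at ωB97M-V/def2-TZVP//B3LYP-D3(BJ)/def2-SVP in the gas phase. A look at the cost of bending the two molecules into shape helps here: the 31.0 kcal/mol of electronic energy to distort partner A, the 43.1 kcal/mol of electronic energy to distort partner B and the electronic interaction energy of -0.4 kcal/mol between them add up to the barrier of 73.7 kcal/mol in electronic energy above the separated molecules at B3LYP-D3(BJ)/def2-SVP in the gas phase. From the complex, the calculation arrives at an 86.7 kcal/mol barrier in electronic energy above the complex of the two partners at ωB97M-V/def2-TZVP//B3LYP-D3(BJ)/def2-SVP in the gas phase. Against this number, the blind forecast of 55.0 kcal/mol for the barrier in electronic energy above the complex of the two partners at ωB97M-V/def2-TZVP//B3LYP-D3(BJ)/def2-SVP in the gas phase lies 31.7 kcal/mol under the calculated value.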